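Student: What would somebody expect of this fragmentation from the drawing alone, and how high does the barrier come out in the calculation?

Start where the forecaster started. The forecaster pictured one cyclic transfer in which a hydrogen and a carbon travel in opposite directions around a ring of reacting atoms. It reasoned that a migrating carbon is more demanding than a migrating hydrogen, because the carbon would have to bridge two centres at once with poorly directed orbitals. The forecaster thought that the three-membered ring on the product side would make the step energetically costly. From that it inferred that the transition state should be shifted toward the products, with the breaking carbon-carbon bond expected to be already long. The forecaster expected the breaking carbon-carbon distance to exceed the forming one at that point. For the barrier it expected a value of the kind it associated with alkyl-shift fragmentations that run in a single event.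

Now read the structures yourself. The reactant is `[H]/[N:1]=[C:6](\C)C[CH2:7][C:3](C)(C)[NH2:4]`. An imine sits at one end, with N1 doubly bonded to C6. An amino group sits at the other end, on C3, which also carries two methyl groups. Between them runs a chain of two methylene carbons, and the one attached to C3 is C7. In the step, N4-H4 breaks and N1-H4 forms, which carries the hydrogen from the amine nitrogen to the imine nitrogen. C3-C7 breaks and C7-C6 forms. The products are `CC(C)=N` and `CC1(N)CC1`, the second holding a ring of three carbons that bears a methyl group and an amino group. The reacting atoms form a ring of six atoms at the saddle point.

Take the geometry next, beginning with the bond that closes the small ring. The optimised saddle point has C7-C6 measuring 2.29 Å at the transition state, against C7-C6 measuring 1.52 Å at the product end of the path. The blind forecast of 2.15 Å for C7-C6 at the transition state is 0.14 Å shorter than the calculated value and counts as a hit. The bond that lets the fragment go starts with C3-C7 measuring 1.56 Å at the reactant end of the path, and the saddle point shows C3-C7 measuring 2.45 Å at the transition state. On this distance, the forecast of 2.25 Å for C3-C7 is 0.20 Å shorter than the calculated value. For the hydrogen, the same structure has N1-H4 measuring 1.08 Å and N4-H4 measuring 1.68 Å.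

Lengths tell you where the atoms are; how much bonding is left is a separate question. A word on definitions: bond orders are Wiberg bond orders in the IAO basis and charges are IAO charges, at B3LYP-D3(BJ)/def2-SVP. In these terms, C7-C6 has covered 27% of the way to its product bond order at the transition state, while C3-C7 has covered 73% of the way to its product bond order. For the two bonds to hydrogen, N1-H4 has covered 80% of the way to its product bond order, and N4-H4 has covered 83% of the way to its product bond order. Over the whole set, the four forming and breaking bonds have made 66% of their change in bond order on average. As to where that puts the saddle point on the path, the blind forecast that the transition state would be late holds: the saddle point is late. The motion across the top has a single imaginary frequency of 343i cm-1, and of the stretching of the four forming and breaking bonds in the imaginary mode, C3-C7 makes up 64%.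

That leaves your question about the height. For the convention, what follows is electronic energy at M06-2X/def2-TZVP on geometries from B3LYP-D3(BJ)/def2-SVP in the gas phase wherever nothing else is named, with each barrier counted from the minimum at the reactant end of the path. The two ends of the path are separated by a reaction energy in electronic energy between the minima at the two ends of the path at M06-2X/def2-TZVP//B3LYP-D3(BJ)/def2-SVP in the gas phase that comes to 23.5 kcal/mol. For the climb itself the geometry level gives a barrier of 65.3 kcal/mol in electronic energy above the minimum at the reactant end of the path at B3LYP-D3(BJ)/def2-SVP in the gas phase. A second functional on the same geometries yields a barrier of 73.3 kcal/mol in electronic energy above the minimum at the reactant end of the path at ωB97M-V/def2-TZVP//B3LYP-D3(BJ)/def2-SVP in the gas phase. The reference value of this answer is a barrier of 72.6 kcal/mol in electronic energy above the minimum at the reactant end of the path at M06-2X/def2-TZVP//B3LYP-D3(BJ)/def2-SVP in the gas phase. The blind forecast of 57.0 kcal/mol for the barrier in electronic energy above the minimum at the reactant end of the path at M06-2X/def2-TZVP//B3LYP-D3(BJ)/def2-SVP in the gas phase lies 15.6 kcal/mol under the calculated value.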